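`N#CC[S@:3]([S:4][CH3:7])=[O:6]>>[CH2:7]=[S:4].N#CC[S:3][OH:6]`

`COc1ccc([S@:3](=[O:6])[S:4][CH3:7])cc1>>COc1ccc([S:3][OH:6])cc1.[S:4]=[CH2:7]`

The two reactions shown share their class: either one, taken from left to right as drawn, is a syn elimination of a thiosulfinate over five centres, giving a thiocarbonyl compound and a sulfenic acid.

Both reactions start from one molecule and end with two, and the working part is identical: S3 carries O6 and is joined to S4, and S4 carries the methyl carbon C7, which holds H7. On the left-hand side of the cyanomethyl member and of the 4-methoxyphenyl member stands the thiosulfinate alone. On the right-hand side each has a thiocarbonyl compound, built from S4 and C7, and a sulfenic acid, built from S3, O6 and H7. The thiocarbonyl compound is the same molecule for both members. H7-O6 is a new bond on the right-hand side. H7-C7 breaks, and S4-S3 breaks, which leaves two separate molecules. C7-S4 rises to a double bond. S3-O6 is drawn double on the left and single on the right.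

The one group changed is the substituent on S3. In the cyanomethyl member it is a methylene carbon bearing a cyano group; in the 4-methoxyphenyl member it is a benzene ring with a methoxy group para to S3. On both sides of each reaction this group sits directly on S3, an atom whose bonds change, and the cyano and methoxy groups themselves lie further off.

Which member has the lower, that is the more negative, reaction energy is said only for differences above 1.0 kcal/mol; the reaction energies compared come from the single level B3LYP-D3(BJ)/def2-SVP, for the gas phase; the four numbers rest on the structures optimised at B3LYP-D3(BJ)/def2-SVP, on which the harmonic frequencies are computed at the same level; right-hand side less left-hand side, taken between the separate, relaxed molecules of the two sides: that is either member's reaction energy; free energy is meant at 298.15 K, with each molecule as an ideal gas at 1 atm; both reactions split one molecule into two; the entropy gained with the new free motion enters only the free energy, with a minus sign.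

In electronic energy the cyanomethyl member shows a reaction energy of 19.6 kcal/mol, the 4-methoxyphenyl member one of 22.5 kcal/mol; the two differ by 2.9 kcal/mol, with the cyanomethyl member the lower.

In free energy, 5.8 kcal/mol is computed as the reaction energy of the cyanomethyl member, 8.4 kcal/mol as that of the 4-methoxyphenyl member; the cyanomethyl member's reaction energy is the lower of the two, by 2.6 kcal/mol.

The difference, the 4-methoxyphenyl member's reaction energy less the cyanomethyl member's, is what a formal exchange would cost or give: the 4-methoxyphenyl member's reaction forwards together with the cyanomethyl member's backwards.

The shifts from electronic energy to free energy are -13.8 kcal/mol (the cyanomethyl member) and -14.1 kcal/mol (the 4-methoxyphenyl member); the difference was +2.9 kcal/mol and becomes +2.6 kcal/mol: a change of 0.3 kcal/mol.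

Within the class (82 counted pairs from 64 reactions), by size, reaction energies shift by 13.8 kcal/mol in the median and differences change by 0.3 kcal/mol; eight in ten differences change by no more than 0.7 kcal/mol; a lower member is named in electronic energy in 65 pairs; in free energy that member stays lower in 63, gives way in none, and the call is too close in 2; this pair was itself counted for the class.

If a further pair from the class is to be judged, estimate the difference in free energy by the one in electronic energy; eight times out of ten the two lie within 0.7 kcal/mol; the lower member stays the lower in 63 of 65 pairs that can be ranked; a difference changes by 0.3 kcal/mol in the median, a reaction energy on its own shifts by 13.8 kcal/mol: at least twice as much; the 0.7 kcal/mol reflects how the differences scatter, not how accurate the harmonic treatment is.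

Carried over unchanged, this pair's difference would be off by 0.3 kcal/mol, within the 0.7 kcal/mol allowed; the ranking is the same both times: the cyanomethyl member lies lower in electronic energy and in free energy.

How often such an estimate holds was counted on some computed cases of the class; for further cases it may hold less often.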